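Which bonds have to be made and broken in `C[C:9]#[N+:5][S-:1].CC(C)(C)[C:3]#[CH:2]>>CC(C)(C)[c:3]1[s:1][n:5][c:9](C)[cH:2]1`, and how high is the barrier of that step?

Two bonds have to be made, C9-C2 and S1-C3, and the drawing marks none as broken. As drawn, from left to right, this step is a 1,3-dipolar cycloaddition of a nitrile sulfide to an alkyne. Let us take the partners one at a time and read each from its structure. The nitrile sulfide `C[C:9]#[N+:5][S-:1]` is a chain of four heavy atoms: a methyl carbon, then C9, N5 and S1. C9 carries the methyl group and is joined to N5 by a triple bond. N5 bears the formal plus charge. S1 stands at the other end of the chain, singly bonded to N5, and bears the formal minus charge. The unit that reacts is the row C9, N5, S1: each of its two ends takes one new bond, and N5 in the middle takes none.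

The alkyne `[CH:2]#[C:3]C(C)(C)C` offers the two carbons of its triple bond. C2 is the open end and carries a hydrogen. C3 carries a tert-butyl group, whose central carbon holds three methyl groups. The pairing as drawn joins C9 to the hydrogen-bearing C2, and S1 to C3, the carbon with the tert-butyl group.

The product `C[c:9]1[cH:2][c:3](C(C)(C)C)[s:1][n:5]1` has a new five-membered ring of S1, N5, C9, C2 and C3, with no formal charges left. In it C3 bears the tert-butyl group and S1, C2 keeps its hydrogen, and C9 keeps its methyl group. C9-N5 and C2-C3, drawn as triple bonds in the partners, are ring bonds here.

Barriers from the separated molecules, in electronic energy, in the gas phase, on geometries optimised at B3LYP-D3(BJ)/def2-SVP. At B3LYP-D3(BJ)/def2-SVP this step's barrier is 6.2 kcal/mol, at ωB97M-V/def2-TZVP 11.5 kcal/mol: a move by +5.3 kcal/mol. For that change the class's median is +3.9 kcal/mol over 322 steps computed alike; eight of ten lie between +3.2 kcal/mol and +5.2 kcal/mol; this step lies over the upper end of that span. Add the class's median to a barrier at B3LYP-D3(BJ)/def2-SVP: in eight of ten or more of these steps the sum lay within 1.3 kcal/mol of the barrier at ωB97M-V/def2-TZVP; on a next step of the class allow for as much. This step's own sum, 10.1 kcal/mol, misses its barrier at ωB97M-V/def2-TZVP by 1.4 kcal/mol: more than the allowance; taken as it is, the barrier at B3LYP-D3(BJ)/def2-SVP misses that at ωB97M-V/def2-TZVP by 5.3 kcal/mol; this step is one of the 322 steps counted.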